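In `COC(=O)C[S:6][O:8][CH2:5][C:7]#[C:1]C(=O)OC>>COC(=O)C[S@:6]([C:1](C(=O)OC)=[C:7]=[CH2:5])=[O:8]` one bond has to be made, C1-S6, and one has to be broken, C5-O8. As drawn, from left to right, this step is a [2,3]-sigmatropic rearrangement of a propargylic sulfenate to an allenyl sulfoxide.

The reactant is an open chain, drawn without formal charges. S6 carries two groups: O8, through a single bond, and a methylene group that bears a methyl ester. O8 is joined to the methylene carbon C5, which bears two hydrogens and is bonded to C7. C7 and C1 are the two carbons of the triple bond, and C1 carries the second methyl ester. Along the chain, O8, C5 and C7 stand between S6 and C1.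

At the saddle point the reacting atoms S6, O8, C5, C7 and C1 form a ring of five atoms. Three bonds change their order in this step. C7-C5 rises to a double bond. O8-S6 rises to a double bond. C1-C7, a triple bond in the reactant, is a double bond in the product.

What is new in the product is the C1-S6 bond and the allene unit C1, C7, C5. S6 now bears a double-bonded O8, C1 and the ester-bearing methylene group, and it is drawn as a stereocentre with a defined configuration. C1 bears S6 and its ester, and C5 is a terminal methylene group. The product is also drawn as an open chain, and both ester groups appear unchanged on the two sides.

Barriers from the reactant at its lowest located minimum, in electronic energy, in the gas phase, on geometries optimised at B3LYP-D3(BJ)/def2-SVP. -1.6 kcal/mol: by so much this step's barrier moves from B3LYP-D3(BJ)/def2-SVP, 15.8 kcal/mol, to ωB97M-V/def2-TZVP, 14.2 kcal/mol. That move has a median of +1.5 kcal/mol in its class (66 steps computed alike) and runs from +0.2 kcal/mol to +2.8 kcal/mol in eight of ten: this step lies under the lower end of that span. The barrier at B3LYP-D3(BJ)/def2-SVP with the class's median added came within 1.3 kcal/mol of the barrier at ωB97M-V/def2-TZVP in eight of ten or more of these steps: allow for as much on a next step of the class. On this step itself 15.8 kcal/mol with the median added gives 17.3 kcal/mol, 3.1 kcal/mol from the 14.2 kcal/mol at ωB97M-V/def2-TZVP: outside that allowance; without the median added the miss is 1.6 kcal/mol; this step is itself among the 66 steps counted.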